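The question: how high is the barrier of the step `FC(F)(F)[C:5](=[NH:7])[O:4][CH2:9]/[CH:8]=[CH:6]/Cl>>FC(F)(F)[C:5]([NH:7][C@H:6](Cl)[CH:8]=[CH2:9])=[O:4]`, and from what and at which level is that height counted?

In the reactant, C5 carries the trifluoromethyl group, is double-bonded to N7 and is single-bonded to O4. O4 is bonded to the methylene carbon C9, C9 is joined to C8, and C8 is double-bonded to C6, which carries the chlorine. The drawn structures give the changes: N7-C6 forms and O4-C9 breaks. C5-O4 rises to a double bond and C9-C8 rises to a double bond; N7-C5 drops to a single bond and C8-C6 drops to a single bond.

The step drawn here, read from left to right, is a [3,3]-sigmatropic rearrangement of an allylic imidate to an amide (the Overman type).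

At the transition state the reacting atoms form a ring of six atoms, in the chair shape.

The forecaster reasoned that the trifluoromethyl group pulls electron density from the imidate. It reasoned that this weakens the bond to be broken and should lower the barrier. The forecaster thought that the chlorine on C6 would partly cancel this help. The forecaster judged that trading the carbon-nitrogen double bond for a carbon-oxygen double bond would be strongly favourable. It thought that exchanging the internal chlorine-bearing alkene for a terminal one would cost a little. It concluded that the step would be clearly downhill.

Any height needs a convention. Unless something else is named, barriers are counted from the reactant at its lowest located minimum and given in electronic energy, in the gas phase, at ωB97M-V/def2-TZVP//B3LYP-D3(BJ)/def2-SVP. The calculation gives a barrier of 38.6 kcal/mol at ωB97M-V/def2-TZVP//B3LYP-D3(BJ)/def2-SVP in the gas phase, in electronic energy, above the reactant at its lowest located minimum. The blind forecast of 27.0 kcal/mol for the barrier in electronic energy above the reactant at its lowest located minimum at ωB97M-V/def2-TZVP//B3LYP-D3(BJ)/def2-SVP in the gas phase proved 11.6 kcal/mol too low.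

The count can also start elsewhere. From the minimum at the reactant end of the path, the climb comes to a barrier of 38.6 kcal/mol at ωB97M-V/def2-TZVP//B3LYP-D3(BJ)/def2-SVP in the gas phase, in electronic energy, above the minimum at the reactant end of the path.

Next, the level of theory changes while the geometries stay. With the saddle point and the minima on both sides kept as optimised at B3LYP-D3(BJ)/def2-SVP, the barrier in electronic energy above the reactant at its lowest located minimum in the gas phase comes to 33.7 kcal/mol at B3LYP-D3(BJ)/def2-SVP, 32.3 kcal/mol at B3LYP-D3(BJ)/def2-TZVP, 38.2 kcal/mol at ωB97X-D/6-311+G(d,p), 39.4 kcal/mol at ωB97X-D/def2-TZVP and 38.6 kcal/mol at ωB97M-V/def2-TZVP. Set against the geometry's own level, going from B3LYP-D3(BJ)/def2-SVP to B3LYP-D3(BJ)/def2-TZVP//B3LYP-D3(BJ)/def2-SVP, in electronic energy in the gas phase, lowers the barrier, counted from the reactant at its lowest located minimum, by 1.4 kcal/mol. The second comparison has the same start, and going from B3LYP-D3(BJ)/def2-SVP to ωB97X-D/6-311+G(d,p)//B3LYP-D3(BJ)/def2-SVP, in electronic energy in the gas phase, raises the barrier, counted from the reactant at its lowest located minimum, by 4.5 kcal/mol. The third starts there as well, and going from B3LYP-D3(BJ)/def2-SVP to ωB97X-D/def2-TZVP//B3LYP-D3(BJ)/def2-SVP, in electronic energy in the gas phase, raises the barrier, counted from the reactant at its lowest located minimum, by 5.7 kcal/mol.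

Solvent comes last. The barrier, counted from the reactant at its lowest located minimum, falls by 1.8 kcal/mol on the way from the gas phase into a conductor-like polarizable continuum model of toluene, at B3LYP-D3(BJ)/def2-SVP, in electronic energy. A companion comparison stands beside it, and the barrier, counted from the reactant at its lowest located minimum, falls by 1.6 kcal/mol on the way from the gas phase into the SMD (solvation model based on density) continuum model of toluene, at B3LYP-D3(BJ)/def2-SVP, in electronic energy. The other solvent comes next, and the barrier, counted from the reactant at its lowest located minimum, falls by 3.4 kcal/mol on the way from the gas phase into a conductor-like polarizable continuum model of acetonitrile, at B3LYP-D3(BJ)/def2-SVP, in electronic energy. Its companion closes the series, and the barrier, counted from the reactant at its lowest located minimum, falls by 3.5 kcal/mol on the way from the gas phase into the SMD (solvation model based on density) continuum model of acetonitrile, at B3LYP-D3(BJ)/def2-SVP, in electronic energy.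

The step leads to the amide `C=C[C@@H](Cl)NC(=O)C(F)(F)F`. The geometry's own level has a -16.4 kcal/mol reaction energy at B3LYP-D3(BJ)/def2-SVP in the gas phase, in electronic energy, between the minima at the two ends of the path. The path shows a -13.8 kcal/mol reaction energy at ωB97M-V/def2-TZVP//B3LYP-D3(BJ)/def2-SVP in the gas phase, in electronic energy, between the minima at the two ends of the path. The same step also has a -16.0 kcal/mol reaction energy at ωB97M-V/def2-TZVP//B3LYP-D3(BJ)/def2-SVP in the gas phase, in electronic energy, between the reactant and the product, each at its lowest located minimum. The blind forecast of -15.0 kcal/mol for the reaction energy in electronic energy between the reactant and the product, each at its lowest located minimum at ωB97M-V/def2-TZVP//B3LYP-D3(BJ)/def2-SVP in the gas phase proved 1.0 kcal/mol too high, which counts as a hit.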